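`C[CH2:6][N:3]1[CH2:5][C@H:2]1CO>>C[CH2:6][C@H:2](CO)[N:3]=[CH2:5]` is the first reaction, and its drawing has one bond that forms and two that break. C6-C2 forms. C5-C2 breaks, and C6-N3 breaks. A fourth bond stays in place and changes its order: N3-C5 rises to a double bond.

`c1n[cH:7][nH:1][cH:12]1>>C1=[C-:12][NH2+:1][CH:7]=N1` is the second reaction, and its drawing has one bond that forms and one that breaks. N1-H12 forms and C12-H12 breaks. H12 leaves the carbon C12 and ends on the nitrogen N1 beside it.

The reactant of the first reaction is `C[CH2:6][N:3]1[CH2:5][C@H:2]1CO`. It holds a ring of three atoms, one nitrogen and two carbons. The ring members are N3, C5 and C2. N3 bears an ethyl group, whose methylene carbon is C6. C5 is a methylene group. C2 bears one hydrogen and a hydroxymethyl group, and it is drawn as a stereocentre.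

The product is `C[CH2:6][C@H:2](CO)[N:3]=[CH2:5]`. The ring is gone and the molecule is an open chain. N3 and C5 now make a terminal imine, a nitrogen doubly bonded to a methylene carbon. N3 still holds C2 by a single bond. The ethyl group has left the nitrogen and is attached to C2 through C6. C2 now carries a hydrogen, N3, C6 and the hydroxymethyl carbon, and it is again drawn as a stereocentre. The hydroxyl group and the methyl end are untouched.

The reactant of the second reaction is `c1n[cH:7][nH:1][cH:12]1`, imidazole. It is a ring of five atoms, three carbons and two nitrogens, with no side chain. N1 is the nitrogen that bears a hydrogen, and its ring neighbours are C7 and C12. C7 stands between the two nitrogens. C12 bears H12.

Its product is `C1=[C-:12][NH2+:1][CH:7]=N1`. The ring of five atoms is kept, and no ring bond is drawn as broken. N1 now bears two hydrogens and a formal positive charge. C12 bears no hydrogen and a formal negative charge. The two charges stand on neighbouring atoms, and the molecule as a whole is neutral. The remaining ring atoms are drawn with two double bonds, one from C7 to the unlabelled nitrogen and one from C12 to the unlabelled carbon.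

Count the bonds to hydrogen in the first reactant: three on the methyl group, two on C6, two on C5, one on C2, two on the hydroxymethyl carbon and one on the oxygen, eleven in all. The product has these eleven on the same atoms.

In the second reactant there are four bonds to hydrogen, three on carbon and one on N1. The product also has four, two on N1 and two on carbon.

The two reactions are alike in several ways. Each starts from a ring that contains nitrogen. In each, a group passes from one ring atom to the ring atom beside it, and a nitrogen is one end of that passage.

They are unlike in several ways too. The group that passes is an ethyl group in the first reaction and a single hydrogen in the second. It goes from nitrogen to carbon in the first reaction and from carbon to nitrogen in the second. The first reaction opens its ring, and the second keeps it. The first product is drawn without formal charges, and the second product has two. The first molecule carries a hydroxyl group and saturated carbons, and the second carries neither.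

At the saddle point of the first reaction the reacting atoms C6, N3, C5 and C2 form a ring of four. In the second reaction three of the four named atoms form a ring at the saddle point.

Read off the two drawings, in the second reaction a hydrogen is among the atoms whose bonds form or break, in the first reaction none is; both start from one molecule and end as one.

The level is ωB97M-V/def2-TZVP on geometries from B3LYP-D3(BJ)/def2-SVP in the gas phase throughout; each barrier is counted from the minimum at the reactant end of the path. A frequency calculation at B3LYP-D3(BJ)/def2-SVP gives the zero-point and thermal terms; the temperature is 298.15 K.

From electronic energy to free energy, the first reaction's barrier in kcal/mol reads 93.6 (electronic energy), 91.1 (zero-point energy added), 91.0 (enthalpy), 91.2 (free energy, harmonic, 1 atm), 91.3 (free energy, low modes after Grimme, 1 M). The barrier of the second reaction, kind by kind, in kcal/mol: 92.8 (electronic energy), 88.8 (with zero-point energy), 88.9 (enthalpy), 88.8 (free energy, harmonic, 1 atm), 88.8 (free energy, low modes after Grimme, 1 M).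

From 1 atm to 1 M neither free-energy barrier moves: in each reaction one species becomes one saddle point. Apart from the standard state, the last step moves the first reaction's barrier by +0.1 and the second's by 0.0 kcal/mol: the low modes' treatment after Grimme.

The ethyl shift with ring opening runs among C6, N3, C5 and C2, all of them carbon or nitrogen: -2.5 kcal/mol is the first reaction's zero-point step; the 2,894 reactions from one molecule with no hydrogen among the atoms whose bonds form or break, whose changing bonds close a ring of four, have a median of -1.9, with the first tenth at -3.3 and the last at -0.8 kcal/mol: it lies between the two tenths. In the five-membered ring H12 goes from C12 to N1: -4.0 kcal/mol is the second reaction's zero-point step; the 624 reactions from one molecule, where a hydrogen goes from carbon to nitrogen, have a median of -3.9, with the first tenth at -4.9 and the last at -3.1 kcal/mol: it lies between the two tenths.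

With the ethyl shift and the hydrogen shift placed side by side, zero-point energy shifts the second reaction's barrier by -4.0 and the first reaction's by -2.5 kcal/mol; 1.5 kcal/mol lies between the two steps, and the lower one is the second reaction's. Counted off the drawings, the ring-opening reactant has eleven bonds to hydrogen and the five-membered ring has four, and the first reaction has eleven modes above 2,500 cm-1 in the reactant and eleven at the saddle point; the second has four and three; in both the first count equals the number of bonds to hydrogen atoms; C12-H12, the one bond to hydrogen that breaks in the second reaction, stands beside one such mode that is missing at its saddle point; the first reaction has no bond to hydrogen that breaks and keeps every such mode. Where C12-H12 breaks, of the two zero-point steps the modes above 2,500 cm-1 give -0.2 in the first reaction and -4.8 kcal/mol in the second, 4.6 kcal/mol apart, the lower in the second reaction; all other modes together give -2.3 in the first and +0.8 kcal/mol in the second. One member of the pair moves an ethyl group and the other moves a hydrogen; as in 79 of 100 pairs of this kind, the reaction with a hydrogen among the atoms whose bonds form or break has the lower zero-point step. The modes above 2,500 cm-1 are the stretches of the bonds to hydrogen; in the second reaction the one such bond that breaks has no stretch of that kind at the saddle point: it has become the motion over the barrier, which carries no zero-point energy: so the second reaction's barrier with zero-point energy falls.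

For the ring opening with its ethyl shift and the hydrogen shift on the five-membered ring, the two barriers, within 1.0 kcal/mol of each other in electronic energy, lie 2.5 kcal/mol apart in free energy (low modes after Grimme, 1 M), the first reaction's the higher.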